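Which groups sit at the reacting atoms? The step is drawn as `C[C:7]#[N+:1][C-:6](c1ccncc1)[CH:2]=[C:3](C)[CH3:8]>>C/[CH:7]=[N:1]/[C:6](c1ccncc1)=[CH:2]\[C:3](C)=[CH2:8]`. The step drawn here, read from left to right, is a [1,6] shift of hydrogen from a methyl group, cis to the dipole on the far carbon of the vinyl group, to the nitrile carbon of a C-vinyl nitrile ylide, giving a 2-azatriene.

C7, the nitrile carbon, bears a methyl group and is joined by a triple bond to N1, which carries the positive charge. C6 carries the negative charge and bears the vinyl carbon C2 and a pyridyl ring, joined through the carbon opposite the ring nitrogen. C2 bears one hydrogen and is doubly bonded to C3. C3 bears two methyl groups, and one of them, C8, holds H8.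

Which bonds change? The H8-C8 bond breaks and the H8-C7 bond forms. C8-C3 rises to a double bond, C3-C2 drops to a single bond, and C2-C6 rises to a double bond.

What is new in the product, `[CH2:8]=[C:3](C)/[CH:2]=[C:6](\[N:1]=[CH:7]\C)c1ccncc1`? C8 is a methylene end. C7 bears the former H8 beside its methyl group and has a double bond to the nitrogen. N1 and C6 are neutral as drawn.

Geometries from B3LYP-D3(BJ)/def2-SVP; on them electronic energies in the gas phase, barriers from the reactant at its lowest located minimum.

The barrier of this step: 11.2 kcal/mol at B3LYP-D3(BJ)/def2-SVP; 14.6 kcal/mol at ωB97M-V/def2-TZVP; the move, +3.4 kcal/mol. In its class the 166 steps computed alike have a median move of +2.8 kcal/mol; the middle eight tenths reach from +2.0 kcal/mol to +3.6 kcal/mol: this step lies inside that span. For a next step of this class computed alike, add the class's median to its barrier at B3LYP-D3(BJ)/def2-SVP and allow 0.8 kcal/mol either way for the barrier at ωB97M-V/def2-TZVP: the sum lay that near in eight of ten or more of the steps counted. Taken as it is, this step's barrier at B3LYP-D3(BJ)/def2-SVP misses the one at ωB97M-V/def2-TZVP by 3.4 kcal/mol; after the median is added the sum, 14.0 kcal/mol, stands 0.6 kcal/mol away, within the allowance. The 166 steps counted include this step.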